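`Br[C:10]([CH:4]=[CH2:1])=[CH2:2].O=C1C=C(F)C(=O)[CH:3]=[CH:9]1`
`Br[C:10]([CH:4]=[CH2:1])=[CH2:2].O=C1C=CC(=O)[CH:11]=[C:8]1F`

Let us start with what stands on the board. The diene is `Br[C:10]([CH:4]=[CH2:1])=[CH2:2]`: bromine sits on C10, an inner carbon, and the two methylene ends are C1, next to C4, and C2, next to C10. The partner is the six-membered ring `O=C1C=CC(=O)C(F)=C1`, with two carbonyl groups and two ring double bonds. One of these, C3-C9, carries only hydrogens; written with its labels the ring is `O=C1C=C(F)C(=O)[CH:3]=[CH:9]1`. The other, C8-C11, carries fluorine on C8, as in `O=C1C=CC(=O)[CH:11]=[C:8]1F`.

What is the fork? In every path two carbon-carbon bonds form, one from C1 and one from C2, and the reacting atoms make a ring of six atoms at the transition state. Path 1 and path 2 join C1 to C9 and C2 to C3, endo and exo in that order. Path 3 and path 4 turn the diene round, C1 to C3 and C2 to C9, again endo and exo. On the fluorine-bearing double bond, path 5 and path 6 join C1 to C8 and C2 to C11, endo and exo, and path 7 and path 8 join C1 to C11 and C2 to C8, endo and exo. Path 1 written out is `Br[C:10]([CH:4]=[CH2:1])=[CH2:2].O=C1C=C(F)C(=O)[CH:3]=[CH:9]1>>O=C1C=C(F)C(=O)[C@@H:3]2[CH2:2][C:10](Br)=[CH:4][CH2:1][C@H:9]12`.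

Before any number, a forecast from the structures alone. The forecaster reasoned that addition across the fluorinated double bond would turn C8 into a quaternary carbon bearing fluorine, and it reasoned that this should place every path on the fluorinated double bond above every path on the plain one. The forecaster thought that fluorine would make C9 the most electrophilic carbon of the plain double bond and that C2 would be the most nucleophilic diene end. The forecaster argued that the pairing of C2 with C9 should therefore put path 3 and path 4 beneath path 1 and path 2. The forecaster expected endo beneath exo within each pair. On the fluorinated bond the forecaster judged that keeping bromine away from fluorine should put path 5 and path 6 beneath path 7 and path 8.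

Now the geometries at the saddle points. On the plain double bond, C2-C3 at the transition state of path 1, 2.27 Å, is longer than C1-C9, 2.22 Å, and C1-C3 at the transition state of path 3, 2.30 Å, is longer than C2-C9, 2.20 Å. Their exo partners come next: C1-C9 at the transition state of path 2, 2.26 Å, and C2-C3, 2.25 Å, are about the same, and C2-C9 at the transition state of path 4, 2.19 Å, is shorter than C1-C3, 2.32 Å. On the fluorinated double bond, C1-C8 at the transition state of path 5, 2.30 Å, is longer than C2-C11, 2.16 Å, and C1-C11 at the transition state of path 7, 2.17 Å, is shorter than C2-C8, 2.29 Å. For the two exo approaches there, C1-C8 at the transition state of path 6, 2.30 Å, is longer than C2-C11, 2.19 Å, and C1-C11 at the transition state of path 8, 2.25 Å, and C2-C8, 2.24 Å, are about the same.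

How far have the bonds come? A convention for that: by bond order is meant the Wiberg bond order in the IAO basis, at B3LYP-D3(BJ)/def2-SVP. With it, the transition state is early in all eight paths. For path 1, on average the two forming bonds stand at 34% of their change in bond order at the transition state of path 1, and C1-C9 and C2-C3 are about equally far along at the transition state of path 1. Side by side the eight stand like this, in rising order of the synchronicity at the transition state: path 5, 0.86, and path 6, 0.89, and path 7, 0.90, and path 3, 0.91, and path 4, 0.91, about the same; path 1, 0.98, and path 8, 0.99, and path 2, 1.00, about the same.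

Then the energies, and again a convention: what follows is electronic energy at ωB97M-V/def2-TZVP on geometries from B3LYP-D3(BJ)/def2-SVP in the gas phase wherever nothing else is named, with each barrier counted from the separated molecules. The ranking of the barriers: the blind forecast that the barriers would rise in the order path 3, path 4, path 1, path 2, path 5, path 6, path 7 and path 8 does not hold: in rising order of the barrier in electronic energy above the separated molecules at ωB97M-V/def2-TZVP//B3LYP-D3(BJ)/def2-SVP in the gas phase: path 1, 13.1 kcal/mol, and path 3, 13.2 kcal/mol, about the same; path 7, 15.3 kcal/mol, and path 5, 15.7 kcal/mol, and path 4, 15.9 kcal/mol, and path 2, 16.0 kcal/mol, about the same; path 6, 18.0 kcal/mol, and path 8, 18.3 kcal/mol, about the same. Across the eight we find a range of 5.2 kcal/mol between the lowest and the highest value of the barrier in electronic energy above the separated molecules at ωB97M-V/def2-TZVP//B3LYP-D3(BJ)/def2-SVP in the gas phase in the series. For the two endo approaches to C3-C9, the barrier in electronic energy above the separated molecules at ωB97M-V/def2-TZVP//B3LYP-D3(BJ)/def2-SVP in the gas phase of path 1 and that of path 3 lie 0.1 kcal/mol apart, which counts as about the same. The product side is quickly told, in rising order of the reaction energy in electronic energy between the separate, relaxed molecules of the two sides at ωB97M-V/def2-TZVP//B3LYP-D3(BJ)/def2-SVP in the gas phase: path 7, -46.9 kcal/mol, and path 8, -46.9 kcal/mol, and path 5, -46.8 kcal/mol, and path 6, -46.8 kcal/mol, and path 3, -46.1 kcal/mol, and path 4, -46.1 kcal/mol, and path 1, -45.9 kcal/mol, and path 2, -45.9 kcal/mol, about the same. As for a verdict between the paths, path 1 and path 3 lie too close to name a winner.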